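Start with the drawing on the board: `N#CC[N:2]=[N+:4]=[N-:7].C=CC[CH:3]=[CH2:8]>>C=CC[C@H:3]1[N:2](CC#N)[N:4]=[N:7][CH2:8]1`. As drawn, from left to right, this step is a 1,3-dipolar cycloaddition of an azide to an alkene.

What sits on the reacting atoms? Take the azide, `N#CC[N:2]=[N+:4]=[N-:7]`. Its three nitrogens stand in a row, N2, N4 and N7. N2 carries a cyanomethyl group, a methylene bearing a cyano group, and N7 is the bare terminal nitrogen. Now the other molecule, `C=CC[CH:3]=[CH2:8]`: you see a five-carbon chain with a double bond at each end. Which of the two reacts? The labels tell you: the one between C3 and C8. C8 is a methylene end, and C3 carries one hydrogen and an allyl group.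

Which bonds change? Two new bonds appear: N2-C3 forms, and N7-C8 forms. C3-C8 drops to a single bond, and N2-N4 drops to a single bond. And what do you get? The product, `C=CC[C@H:3]1[N:2](CC#N)[N:4]=[N:7][CH2:8]1`, has a five-membered ring made of C3, N2, N4, N7 and C8. C3 is now a stereocentre, drawn with one configuration.

Each barrier stands above the separated molecules; barriers are told in electronic energy, at B3LYP-D3(BJ)/def2-SVP; the structures are the gas-phase ones throughout, and a solvent model is laid on them in single-point calculations. From a conductor-like polarizable continuum model of acetonitrile to the SMD (solvation model based on density) continuum model of acetonitrile this step's barrier goes from 12.6 kcal/mol to 11.2 kcal/mol; that makes a shift of -1.4 kcal/mol. Looking at all 647 counted steps of this class, the median shift of the barrier is -1.4 kcal/mol; eight of ten lie between -1.7 kcal/mol and -1.0 kcal/mol; this step belongs to those counted and lies within that span. For a further step that belongs to this class, the barrier in the conductor-like model of acetonitrile less 1.4 kcal/mol serves as the estimate of the one in the SMD model of acetonitrile, the margin being 0.4 kcal/mol (so far does the span reach from its median); no error of a continuum model is in that margin, only the spread of the shift. For the step at hand, 12.6 kcal/mol less 1.4 kcal/mol gives 11.2 kcal/mol, the very value computed in the SMD model of acetonitrile, to the tenth; with nothing taken off the gap would be 1.4 kcal/mol. On the same geometries the more reliable ωB97M-V/def2-TZVP puts this step's gas-phase barrier 7.3 kcal/mol higher than B3LYP-D3(BJ)/def2-SVP does.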